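The forecaster could see the drawn molecules, the bonds that change, the level and the medium. It could not see an energy, a length or a charge from the calculation. Partner A is `[H]/N=C(/C)[CH2:9][CH3:7]`, which bears H9, H7, C7 and C9, and partner B is `[CH2:8]=[C:2]=N`, which bears C2 and C8. On paper this is a plain swap: partner A hands two hydrogens across to partner B. H9 leaves C9 and lands on C2, while H7 leaves C7 and lands on C8. Two bonds to hydrogen form and two break, C9-C7 rises to a double bond, and C8-C2 drops to a single bond. The reacting atoms form a ring of six atoms: C2, C8, H7, C7, C9 and H9.

The forecaster reasoned that both hydrogens would move in one event. It expected the C9-H9 bond next to the imine carbon to be somewhat weakened. It thought the new double bond should gain from conjugation with the imine. The forecaster mistakenly argued that a ring of six atoms would lower the barrier relative to a transfer between a plain alkane and a plain alkene, which in fact runs through the same kind of ring. It reasoned that two carbon-hydrogen bonds breaking in one event would be costly with no lone pair directly involved. The forecaster concluded with one figure for the barrier.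

For the geometry, the forecaster assumed that the central cumulene carbon C2 would be electrophilic and would take a hydrogen readily. It pictured H9 caught between C9 and C2 with a stretched bond to each carbon. The forecaster reasoned that the step would release energy and that both hydrogens would still be displaced at the saddle point. It concluded that the transition state would be central.

Now the structure itself, starting with H9. The path has a single stage. In partner A as it arrives, H9 sits on C9 with a C9-H9 distance of 1.11 Å at the reactant end of the path. The optimised structure then has a C9-H9 distance of 1.41 Å at the transition state. The forecast of 1.38 Å for C9-H9 is 0.03 Å shorter than the calculated value and counts as a hit. Across the ring at C2, the calculation has a C2-H9 distance of 1.33 Å. The forecast of 1.40 Å for C2-H9 is 0.07 Å longer than the calculated value and counts as a hit. The finished bond comes to a C2-H9 distance of 1.11 Å at the product end of the path. The other hydrogen travels from C7 to C8. Its two contacts are a C7-H7 distance of 1.31 Å at the transition state and a C8-H7 distance of 1.47 Å.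

Next, the cost of getting there. Energies are given in electronic energy at ωB97M-V/def2-TZVP//B3LYP-D3(BJ)/def2-SVP in the gas phase, unless something else is named, and a barrier is counted from the separated molecules. Between starting materials and products lies a reaction energy of -3.9 kcal/mol in electronic energy between the separate, relaxed molecules of the two sides at ωB97M-V/def2-TZVP//B3LYP-D3(BJ)/def2-SVP in the gas phase. Getting each molecule into its transition-state shape has a price. The electronic distortion energy of partner B at B3LYP-D3(BJ)/def2-SVP in the gas phase, 22.8 kcal/mol, is smaller than that of partner A, 47.9 kcal/mol. The 47.9 kcal/mol of electronic energy to distort partner A, the 22.8 kcal/mol of electronic energy to distort partner B and the electronic interaction energy of -23.8 kcal/mol between them add up to the barrier of 46.9 kcal/mol in electronic energy above the separated molecules at B3LYP-D3(BJ)/def2-SVP in the gas phase. For the step as a whole the calculation arrives at a barrier in electronic energy above the separated molecules at ωB97M-V/def2-TZVP//B3LYP-D3(BJ)/def2-SVP in the gas phase that comes to 57.4 kcal/mol. The blind forecast of 34.0 kcal/mol for the barrier in electronic energy above the separated molecules at ωB97M-V/def2-TZVP//B3LYP-D3(BJ)/def2-SVP in the gas phase lies 23.4 kcal/mol under the calculated value.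

That leaves the look of the transition state. The bond orders are of Wiberg's kind, in the IAO basis and the charges are IAO charges, at B3LYP-D3(BJ)/def2-SVP. The two new bonds to hydrogen stand at a C2-H9 bond order of 0.49 at the transition state and a C8-H7 bond order of 0.40. The two old ones stand at a C9-H9 bond order of 0.43 and a C7-H7 bond order of 0.55. Between them the carbon frame shows a C9-C7 bond order of 1.27 and a C8-C2 bond order of 1.31. Along the path C9-H9 and C7-H7 change together. Some charge crosses the ring as well: partner A has given up 0.09 e of charge at the transition state, and partner B has taken up 0.09 e of charge at the transition state. Set against where each bond starts and ends, C2-H9 has made 53% of its change in bond order at the transition state, and C9-H9 has made 54% of its change in bond order. For the other hydrogen, C8-H7 has made 43% of its change in bond order, and C7-H7 has made 43% of its change in bond order. On average the four forming and breaking bonds stand at 48% of their change in bond order. The blind forecast that the transition state would be central holds: this is a central transition state.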